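What does this step do to its atoms, and how high is its barrier?

Start with the groups around the reacting atoms as drawn: `C[N+:6](=[CH2:4])[C-:9](C#N)[CH:7]=[O:1]>>C[N:6]1[CH2:4][O:1][CH:7]=[C:9]1C#N`. The step drawn here, read from left to right, is a ring closure of an acyl azomethine ylide to a 4-oxazoline. In the reactant, N6 bears a formal positive charge and a methyl group, and C4 is a methylene end joined to N6 by a double bond. Also bonded to N6 is C9, which bears the formal negative charge and a cyano group. C9 is joined as well to C7, the carbon of a formyl group whose oxygen is O1. The product is neutral, with a five-membered ring of N6, C4, O1, C7 and C9. The new bond is C4-O1, between the methylene end and the formyl oxygen. N6-C4 drops to a single bond, C7-O1 drops to a single bond, and C9-C7 rises to a double bond.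

The zero of every barrier is the reactant at its lowest located minimum; every barrier here is an electronic energy at B3LYP-D3(BJ)/def2-SVP; no structure was relaxed in a solvent model: each such model acts on the gas-phase geometries as they are. This step's barrier is 11.1 kcal/mol in the gas phase and 12.3 kcal/mol in a conductor-like polarizable continuum model of acetonitrile; the shift with the change of medium is +1.2 kcal/mol. Across the 43 steps counted in this class, the median of the shifts is +1.2 kcal/mol, and +0.4 kcal/mol to +2.0 kcal/mol is the span of eight in ten; this step, itself counted, lies within that span. Should a further step of the class come up, add 1.2 kcal/mol to its barrier in the gas phase to estimate the one in the conductor-like model of acetonitrile; that estimate has a margin of 0.8 kcal/mol (so far does the span reach from its median); the margin is as wide as the shift scatters in the class and says nothing of a model's accuracy; the margin of this class is larger than half of its median shift (0.8 kcal/mol against 1.2 kcal/mol): in eight of ten counted steps the barrier shifts the same way, by +0.4 kcal/mol at one end and +2.0 kcal/mol at the other. Put to this step, the rule gives 11.1 kcal/mol plus 1.2 kcal/mol, or 12.3 kcal/mol: to the tenth the barrier computed in the conductor-like model of acetonitrile; had nothing been added, 1.2 kcal/mol would lie between the two.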